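The ketone `C[C:3]1=[C:2](c2cccc(Cl)c2)[C@H:7]2CC[C@@H:8]1[C:4]2=[O:5]` carries its carbonyl group on a one-atom bridge: C4, doubly bonded to O5, joins the two ring carbons C7 and C8. C7 is bonded to C2, which bears a chlorophenyl group, and C8 is bonded to C3, which bears a methyl group. C2 and C3 share the double bond as drawn. A chain of two methylene groups also links C7 and C8.

The step as drawn is `C[C:3]1=[C:2](c2cccc(Cl)c2)[C@H:7]2CC[C@@H:8]1[C:4]2=[O:5]>>C[C:3]1=[CH:8]CC[CH:7]=[C:2]1c1cccc(Cl)c1.[C-:4]#[O+:5]`. As drawn, from left to right, this step is a cheletropic loss of carbon monoxide from a cyclic ketone to a diene. Bonds C7-C4 and C8-C4 break, and C4 leaves with O5 as carbon monoxide. C7-C2 and C3-C8 each rise to a double bond, C4-O5 rises to a triple bond, and C2-C3 drops to a single bond.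

The forecaster reasoned that the bridged framework is compressed at C4 and at the bridgeheads, while the ring of the product should be relaxed. The aryl group on C2 should extend conjugation in the emerging diene and should ease the transition state. The forecaster concluded that these features should offset the cost of breaking two bonds. The forecaster expected a clearly exothermic reaction energy, since release of the framework and the strong carbon-oxygen triple bond should carry it.

For what follows, the level is ωB97M-V/def2-TZVP//B3LYP-D3(BJ)/def2-SVP in the gas phase and the energies are given in electronic energy, unless something else is named; a barrier is counted from the reactant at its lowest located minimum. At the saddle point the calculation finds a barrier in electronic energy above the reactant at its lowest located minimum at ωB97M-V/def2-TZVP//B3LYP-D3(BJ)/def2-SVP in the gas phase that comes to 39.4 kcal/mol. The blind forecast of 29.0 kcal/mol for the barrier in electronic energy above the reactant at its lowest located minimum at ωB97M-V/def2-TZVP//B3LYP-D3(BJ)/def2-SVP in the gas phase was 10.4 kcal/mol too low.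

Other levels can be applied to the same structures. The barrier in electronic energy above the reactant at its lowest located minimum in the gas phase, always with the saddle point and the minima on both sides as optimised at B3LYP-D3(BJ)/def2-SVP, comes to 36.5 kcal/mol at B3LYP-D3(BJ)/def2-SVP, 33.6 kcal/mol at B3LYP-D3(BJ)/def2-TZVP, 38.0 kcal/mol at M06-2X/6-31G(d), 40.8 kcal/mol at PBE0-D3(BJ)/def2-TZVP and 39.4 kcal/mol at ωB97M-V/def2-TZVP. The level of the geometry itself serves as the reference for three comparisons. Set against B3LYP-D3(BJ)/def2-SVP, B3LYP-D3(BJ)/def2-TZVP//B3LYP-D3(BJ)/def2-SVP lowers the barrier, counted from the reactant at its lowest located minimum, by 2.9 kcal/mol, both in electronic energy in the gas phase. Next, set against B3LYP-D3(BJ)/def2-SVP, M06-2X/6-31G(d)//B3LYP-D3(BJ)/def2-SVP raises the barrier, counted from the reactant at its lowest located minimum, by 1.5 kcal/mol, both in electronic energy in the gas phase. The third comparison is similarly direct: set against B3LYP-D3(BJ)/def2-SVP, PBE0-D3(BJ)/def2-TZVP//B3LYP-D3(BJ)/def2-SVP raises the barrier, counted from the reactant at its lowest located minimum, by 4.3 kcal/mol, both in electronic energy in the gas phase.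

The medium is the last thing varied here, with two continuum models for each of two solvents. Going from the gas phase to a conductor-like polarizable continuum model of toluene at B3LYP-D3(BJ)/def2-SVP, in electronic energy, raises the barrier, counted from the reactant at its lowest located minimum, by 1.2 kcal/mol, and going from the gas phase to the SMD (solvation model based on density) continuum model of toluene at B3LYP-D3(BJ)/def2-SVP, in electronic energy, raises the barrier, counted from the reactant at its lowest located minimum, by 2.3 kcal/mol. For the second solvent, going from the gas phase to a conductor-like polarizable continuum model of acetonitrile at B3LYP-D3(BJ)/def2-SVP, in electronic energy, raises the barrier, counted from the reactant at its lowest located minimum, by 2.1 kcal/mol, and going from the gas phase to the SMD (solvation model based on density) continuum model of acetonitrile at B3LYP-D3(BJ)/def2-SVP, in electronic energy, raises the barrier, counted from the reactant at its lowest located minimum, by 3.2 kcal/mol.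

The step leads on to carbon monoxide and the diene `CC1=CCCC=C1c1cccc(Cl)c1`. The step carries a reaction energy of 7.1 kcal/mol in electronic energy between the minima at the two ends of the path at ωB97M-V/def2-TZVP//B3LYP-D3(BJ)/def2-SVP in the gas phase. It also carries a reaction energy of 9.5 kcal/mol in electronic energy between the minima at the two ends of the path at B3LYP-D3(BJ)/def2-SVP in the gas phase. Finally comes a reaction energy of 10.0 kcal/mol in electronic energy between the separate, relaxed molecules of the two sides at ωB97M-V/def2-TZVP//B3LYP-D3(BJ)/def2-SVP in the gas phase. The blind forecast of -16.0 kcal/mol for the reaction energy in electronic energy between the separate, relaxed molecules of the two sides at ωB97M-V/def2-TZVP//B3LYP-D3(BJ)/def2-SVP in the gas phase was 26.0 kcal/mol too low.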